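`Fc1ccc([N:2]=[N+:6]=[N-:4])cc1.N#C[C:7](C#N)=[CH2:9]`

Five atoms, N2, N6, N4, C9 and C7, make up the ring in which the bonds change at the saddle point of the step `Fc1ccc([N:2]=[N+:6]=[N-:4])cc1.N#C[C:7](C#N)=[CH2:9]>>N#C[C:7]1(C#N)[N:2](c2ccc(F)cc2)[N:6]=[N:4][CH2:9]1`.

As drawn, from left to right, this step is a 1,3-dipolar cycloaddition of an azide to an alkene.

On the azide side, N2 carries the fluorophenyl ring and N4 stands at the open end of the chain of three nitrogens. On the alkene side, C7 carries both cyano groups and C9 is the methylene end. Two bonds form, N2-C7 and N4-C9, and the five-membered ring of the product closes. C7-C9 drops to a single bond. N2-N6 drops to a single bond as well. The formal charges on N6 and N4 are gone in the product as drawn.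

The saddle point and the minima on both sides were optimised at B3LYP-D3(BJ)/def2-SVP in gas phase; every other level in this discussion is a single point on those geometries. How high does the barrier stand at the level of the optimisation? What does each single point make of that barrier, what reaction energy belongs to each level, and how far from the optimisation's barrier does each single point lie?

What follows is electronic energy at B3LYP-D3(BJ)/def2-SVP in the gas phase, with each barrier counted from the separated molecules, wherever nothing else is named. The optimised saddle point carries a barrier of 10.2 kcal/mol in electronic energy above the separated molecules at B3LYP-D3(BJ)/def2-SVP in the gas phase. The first single point brings a barrier of 16.9 kcal/mol in electronic energy above the separated molecules at B3LYP/6-31G(d)//B3LYP-D3(BJ)/def2-SVP in the gas phase. The second yields a barrier of 14.4 kcal/mol in electronic energy above the separated molecules at M06-2X/6-31G(d)//B3LYP-D3(BJ)/def2-SVP in the gas phase. A third returns a barrier of 12.2 kcal/mol in electronic energy above the separated molecules at PBE0-D3(BJ)/def2-TZVP//B3LYP-D3(BJ)/def2-SVP in the gas phase. The fourth assigns the saddle point a barrier of 18.7 kcal/mol in electronic energy above the separated molecules at ωB97X-D/def2-TZVP//B3LYP-D3(BJ)/def2-SVP in the gas phase.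

Now the other end of the path, where the new ring of `N#CC1(C#N)CN=NN1c1ccc(F)cc1` stands closed. The optimised product and the two reactants have a reaction energy that comes to -16.1 kcal/mol in electronic energy between the separate, relaxed molecules of the two sides at B3LYP-D3(BJ)/def2-SVP in the gas phase. The first single point on those minima yields a reaction energy that comes to -9.2 kcal/mol in electronic energy between the separate, relaxed molecules of the two sides at B3LYP/6-31G(d)//B3LYP-D3(BJ)/def2-SVP in the gas phase. The second brings a reaction energy that comes to -22.8 kcal/mol in electronic energy between the separate, relaxed molecules of the two sides at M06-2X/6-31G(d)//B3LYP-D3(BJ)/def2-SVP in the gas phase. The third returns a reaction energy that comes to -19.2 kcal/mol in electronic energy between the separate, relaxed molecules of the two sides at PBE0-D3(BJ)/def2-TZVP//B3LYP-D3(BJ)/def2-SVP in the gas phase. The fourth gives a reaction energy that comes to -16.6 kcal/mol in electronic energy between the separate, relaxed molecules of the two sides at ωB97X-D/def2-TZVP//B3LYP-D3(BJ)/def2-SVP in the gas phase.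

What separates each barrier from that of the optimisation? Taken in the same order, from B3LYP-D3(BJ)/def2-SVP to B3LYP/6-31G(d)//B3LYP-D3(BJ)/def2-SVP the barrier, counted from the separated molecules, rises by 6.7 kcal/mol; both barriers are in electronic energy in the gas phase. Next, from B3LYP-D3(BJ)/def2-SVP to M06-2X/6-31G(d)//B3LYP-D3(BJ)/def2-SVP the barrier, counted from the separated molecules, rises by 4.2 kcal/mol; both barriers are in electronic energy in the gas phase. For the third single point, from B3LYP-D3(BJ)/def2-SVP to PBE0-D3(BJ)/def2-TZVP//B3LYP-D3(BJ)/def2-SVP the barrier, counted from the separated molecules, rises by 2.0 kcal/mol; both barriers are in electronic energy in the gas phase. For the fourth, from B3LYP-D3(BJ)/def2-SVP to ωB97X-D/def2-TZVP//B3LYP-D3(BJ)/def2-SVP the barrier, counted from the separated molecules, rises by 8.5 kcal/mol; both barriers are in electronic energy in the gas phase.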